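Every bond stays in place on both sides of this step: the indole with its propyl group on the pyrrole carbon, the carboxamide and amino acid tail on the neighbouring carbon, and the aryl ring with its ethyl group.

`c1[cH:5][c:9]([c:7]2c([CH2:8]CC)c(C(=O)NC[C@H](N)C(=O)O)[nH]c2c1)-[c:3]1[c:1](ccc[cH:4]1)[CH2:6]C`

Both geometries and energies were produced by OrbMol v2 (a neural network potential). The moving part is C3-C9, the bond that joins the aryl ring to the six-membered part of the indole. The step is the passage of two joined aromatic rings through one plane. We begin by marking the four atoms that flank this bond on the board. Next to the axis, C4 bears a hydrogen, C1 bears a methylene carbon, C5 bears a hydrogen and C7 belongs to a fused ring.

The forecaster, given only the drawing and the motion, placed the propyl group in a peri-like seat beside the biaryl bond, with the aryl ring carrying its ethyl group at C1 and only a hydrogen at C4. In the flat passage it saw two clashes at once: the ethyl on C1 against H5 on C5, and H4 on C4 driven into the propyl methylene next to C7. It judged this the easier of the two planar passages, with the ethyl clear of the crowded fusion side, though still akin to the anti passage of a doubly ortho-alkylated biaryl. It counted relief too: the five-membered ring splaying the propyl outward, the propyl swinging its chain out of the plane to leave H8 toward the aryl ring, the ethyl turning its methyl to aim H6 at H5, and the bonds at the link bending in-plane while the central bond stretched. It dismissed the carboxamide and amino acid tail as remote. It therefore settled on a moderate barrier, well above a singly ortho-substituted biphenyl and below a true tetra-ortho case, with the ethyl and propyl holding the rings nearly perpendicular at the start.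

Now we take the geometry of the calculation. At the top of the barrier C1 faces C5 and C4 faces C7. A second flat form, C1 beside C7, was left out. The angle between the two ring planes is about 80° in the starting form, 9° at the top of the barrier and about 75° in the final form. The dihedral angle C1-C3-C9-C7 measures 168° at the top of the barrier. We look next at the two edges where the rings pass each other. Where C1 passes C5, H6···H5 closes to 1.72 Å at the top of the barrier. At the top of the barrier, where C4 meets C7, H4···H8 is down to 1.80 Å. Then we check the link itself. In the starting form C3-C9 is 1.49 Å, at the top of the barrier 1.51 Å, in the final form 1.49 Å. The angle C1-C3-C9 is 121° in the starting form, 127° at the top of the barrier and 121° in the final form.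

We turn to the energies. Barriers start from the starting form, in gas-phase electronic energy, save where noted. The computation yields a barrier of 28.4 kcal/mol in electronic energy. One starting conformer lies behind the barrier. We write beside it 27.1 kcal/mol in electronic energy for the reverse step. The second minimum sits 1.3 kcal/mol above the first in electronic energy. With thermal terms added, we log a barrier of 30.5 kcal/mol in free energy at 298 K, low modes treated after Grimme. In free energy at 298 K, the end minus the start is 1.7 kcal/mol. The potential was fitted to ωB97M-V/def2-TZVPD.

Finally we hold the forecast against these figures. The guess for the barrier in electronic energy, 15.0 kcal/mol, was 13.4 kcal/mol too low. The guess for the twist at the start, 78°, lay about 2° too narrow.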